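Look, all of you, at the groups on the reacting atoms in `CC[C:3](CC)=[C:8]=O.CO[C:6]#[CH:2]>>CC[C:3]1(CC)[C:8](=O)[C:6](OC)=[CH:2]1`. C3 carries two ethyl groups and is doubly bonded to C8. C8 has no carbon substituent of its own: its other partner is the oxygen. In the second molecule, C6 carries a methoxy group, C2 carries one hydrogen, and a triple bond joins the two carbons. Partner A is `CC[C:3](=[C:8]=O)CC`, which bears C3 and C8, and partner B is `[CH:2]#[C:6]OC`, which bears C2 and C6. As drawn, from left to right, this step is a [2+2] cycloaddition of a ketene with an alkyne to a cyclobutenone.

What has to change? Compare the two sides of the drawing. C3-C2 forms and C8-C6 forms. The product contains a four-membered ring. C3-C8 drops to a single bond, and the triple bond C6-C2 ends up as a double bond. So the drawing tells you which atoms get joined, and it leaves several things open for you. Do the two new bonds build up at one pace? Which partner hands electrons to the other? What does it cost to bend each molecule into shape? How high is the climb, and where does it end?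

Take the bonds now. Before you judge any of them, note that the charges are IAO charges and the bond orders are of Wiberg's kind, in the IAO basis, at B3LYP-D3(BJ)/def2-SVP. Go to the saddle point, where the optimised structure has a single imaginary frequency of 209i cm-1 and lengths of 2.87 Å for C3-C2 and 1.72 Å for C8-C6 at the transition state. Which of the new bonds has come further? At the transition state, C8-C6 is further along than C3-C2. How far has each one got? C8-C6 has covered 55% of the way to its product bond order at the transition state, while C3-C2 has covered 16% of the way to its product bond order. And the two multiple bonds of the partners? There you find C3-C8 with a bond order of 1.45 and C6-C2 with a bond order of 2.13. Where on the path are you, then? The transition state is early.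

Now for the electrons. Which way do they move? Partner B has given up 0.21 e of charge at the transition state, and partner A has taken up 0.21 e of charge at the transition state.

You need energies for the remaining questions, and one convention covers them: unless something else is named, an energy here is a free energy (low modes after Grimme, 1 M) at ωB97M-V/def2-TZVP on geometries from B3LYP-D3(BJ)/def2-SVP in the gas phase and a barrier is counted from the complex of the two partners. Which pair of frontier orbitals stands closer? The gap from the HOMO of partner B to the LUMO of partner A at B3LYP-D3(BJ)/def2-SVP, 5.9 eV, is smaller than the gap from the HOMO of partner A to the LUMO of partner B at B3LYP-D3(BJ)/def2-SVP, 7.2 eV. What about the price of bending the two molecules? The electronic distortion energy of partner B at B3LYP-D3(BJ)/def2-SVP in the gas phase, 9.4 kcal/mol, is smaller than that of partner A, 28.8 kcal/mol. Set against that price, you have an electronic interaction energy of -19.0 kcal/mol between the two distorted partners at the transition state at B3LYP-D3(BJ)/def2-SVP in the gas phase.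

So how high is the climb? The calculation gives a 31.5 kcal/mol barrier at ωB97M-V/def2-TZVP//B3LYP-D3(BJ)/def2-SVP in the gas phase, in free energy (low modes after Grimme, 1 M), above the complex of the two partners. And where does the step end? At the bottom of the path you reach a -43.5 kcal/mol reaction energy at ωB97M-V/def2-TZVP//B3LYP-D3(BJ)/def2-SVP in the gas phase, in free energy (low modes after Grimme, 1 M), between the minima at the two ends of the path.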